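Begin with the frontier orbitals of the two molecules in `CC(=O)[C:5]#[N+:4][O-:3].CCN(C)[C:2]#[N:6]>>CCN(C)[c:2]1[o:3][n:4][c:5](C(C)=O)[n:6]1`, where partner A is `CC(=O)[C:5]#[N+:4][O-:3]`, which bears O3, N4 and C5, and partner B is `CCN(C)[C:2]#[N:6]`, which bears C2 and N6. The calculation places the HOMO of partner A at -7.6 eV at B3LYP-D3(BJ)/def2-SVP and the LUMO of partner A at -2.3 eV at B3LYP-D3(BJ)/def2-SVP. On the other side stand the HOMO of partner B at -6.6 eV at B3LYP-D3(BJ)/def2-SVP and the LUMO of partner B at 1.0 eV at B3LYP-D3(BJ)/def2-SVP.

Which pairing of filled and empty orbital lies closer? The gap from the HOMO of partner B to the LUMO of partner A at B3LYP-D3(BJ)/def2-SVP, 4.3 eV, is smaller than the gap from the HOMO of partner A to the LUMO of partner B at B3LYP-D3(BJ)/def2-SVP, 8.6 eV.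

The step drawn here, read from left to right, is a 1,3-dipolar cycloaddition of a nitrile oxide to a nitrile.

What do the drawn structures demand? In partner A, C5 is triply bonded to N4, and N4 carries a positive formal charge and is joined to O3, which carries the negative one. In partner B, C2 is triply bonded to N6. C5 bears the acetyl group, and C2 bears an amino nitrogen with its ethyl and methyl groups. Two bonds form, C5-N6 and O3-C2, so a five-membered ring closes through O3, N4, C5, N6 and C2. In the drawn product, C5-N4 and N6-C2 are triple bonds no longer.

How close have the reacting ends come at the saddle point? In the ring of five reacting atoms, the optimised structure has C5-N6 at 2.00 Å and O3-C2 at 2.47 Å at the transition state. The finished ring has C5-N6 at 1.37 Å at the product end of the path and O3-C2 at 1.35 Å.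

Bond orders come next: the bond orders are of Wiberg's kind, in the IAO basis and the charges are IAO charges, at B3LYP-D3(BJ)/def2-SVP. How do the two new bonds compare there? The bond order of O3-C2 at the transition state, 0.14, is smaller than that of C5-N6, 0.32. The bonds already present in the partners stand at an N4-O3 bond order of 1.41 at the transition state, a C5-N4 bond order of 2.05 and an N6-C2 bond order of 2.45.

How much of the journey lies behind the saddle point? C5-N6 has covered 26% of the way to its product bond order, and O3-C2 has covered 13% of the way to its product bond order. On average the two forming bonds stand at 19% of their change in bond order, and this is an early transition state.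

In what sequence do the new bonds change, and does anything stop the path on its way? Along the path C5-N6 changes before O3-C2, and the path runs in one stage.

Which partner gives electrons on the way up? Partner B has given up 0.07 e of charge at the transition state, and partner A has taken up 0.07 e of charge at the transition state.

How high is the saddle point, then? For the energies, what follows is free energy (harmonic, 1 atm) at ωB97M-V/def2-TZVP on geometries from B3LYP-D3(BJ)/def2-SVP in the gas phase wherever nothing else is named, with each barrier counted from the separated molecules. The calculation gives a 23.1 kcal/mol barrier in free energy (harmonic, 1 atm) above the separated molecules at ωB97M-V/def2-TZVP//B3LYP-D3(BJ)/def2-SVP in the gas phase.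

And where does the step end? The closed ring comes out with a reaction energy of -51.5 kcal/mol in free energy (harmonic, 1 atm) between the separate, relaxed molecules of the two sides at ωB97M-V/def2-TZVP//B3LYP-D3(BJ)/def2-SVP in the gas phase.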